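`Cl[C:3]#[N+:2][N-:1]c1ccccc1.C[CH:8]=[CH2:7]`

Question: what does the group on C8 do to the barrier when `Cl[C:3]#[N+:2][N-:1]c1ccccc1` adds across a terminal alkene?

In the dipole, C3 carries the chlorine, N1 carries the phenyl ring, and N2 stands between them. In every alkene partner, C7 is a bare methylene end and C8 bears the group that varies: methyl in `[CH2:7]=[CH:8]C`, nitro in `[CH2:7]=[CH:8][N+](=O)[O-]`, methoxy in `[CH2:7]=[CH:8]OC` and formyl in `[CH2:7]=[CH:8]C=O`. All four members share the same bond changes. C3-C7 forms, N1-C8 forms, N2-C3 drops from a triple to a double bond, and C7-C8 drops to a single bond. The product has a five-membered ring of N1, N2, C3, C7 and C8. The methyl member serves as the drawn case: `Cl[C:3]#[N+:2][N-:1]c1ccccc1.C[CH:8]=[CH2:7]>>C[C@H:8]1[N:1](c2ccccc2)[N:2]=[C:3](Cl)[CH2:7]1`.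

The variation therefore sits directly on an atom that takes up a new bond. The groups fall into three kinds as drawn. In the nitro and formyl members, the atom attached to C8 has a double bond to oxygen. In the methoxy member, an oxygen itself sits on C8. In the methyl member, a carbon bearing only hydrogens sits there.

The forecaster reasoned that the dipole would act mainly through nucleophilic attack of its carbon end. It reasoned that a strong acceptor on C8 would pull down the alkene's empty orbital and would steady the negative character there. The forecaster judged nitro the strongest acceptor and expected the lowest barrier there. Formyl should come next as a weaker acceptor. The methoxy group should raise the alkene's filled orbital toward the lowered empty orbital of the chlorinated dipole and should give a smaller acceleration. The methyl group should do almost nothing beyond mild donation, and it should have the highest barrier.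

How high are the barriers? As a convention, unless something else is named, an energy here is an electronic energy at ωB97M-V/def2-TZVP on geometries from B3LYP-D3(BJ)/def2-SVP in the gas phase, and a barrier is counted from the separated molecules. The blind forecast that the barriers would rise in the order the nitro member, the formyl member, the methoxy member and the methyl member holds as far as the calculation tells them apart: in rising order of the barrier in electronic energy above the separated molecules at ωB97M-V/def2-TZVP//B3LYP-D3(BJ)/def2-SVP in the gas phase: the nitro member, -3.5 kcal/mol; the formyl member, -1.2 kcal/mol; the methyl member, 3.4 kcal/mol, and the methoxy member, 3.8 kcal/mol, about the same. Those four barriers span a range of 7.3 kcal/mol between the lowest and the highest value of the barrier in electronic energy above the separated molecules at ωB97M-V/def2-TZVP//B3LYP-D3(BJ)/def2-SVP in the gas phase in the series. Beside it stands a range of 7.6 kcal/mol between the lowest and the highest value of the barrier in electronic energy above the separated molecules at B3LYP-D3(BJ)/def2-SVP in the gas phase in the series.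

Which other quantity changes from member to member along with the barrier? Take the reaction energy to begin with. In rising order of the reaction energy in electronic energy between the separate, relaxed molecules of the two sides at ωB97M-V/def2-TZVP//B3LYP-D3(BJ)/def2-SVP in the gas phase: the nitro member, -78.1 kcal/mol, and the methoxy member, -77.5 kcal/mol, and the methyl member, -77.1 kcal/mol, about the same; the formyl member, -73.0 kcal/mol.

Next come the distances between the reacting atoms at the saddle point. In rising order of the length of N1-C8 at the transition state: the methyl member, 2.59 Å, and the methoxy member, 2.60 Å, and the formyl member, 2.61 Å, about the same; the nitro member, 2.74 Å. At the carbon-carbon contact, the optimised structures have a C3-C7 distance of 2.38 Å at the transition state of the methyl member and a C3-C7 distance of 2.41 Å at the transition state of the methoxy member. The remaining two members have a C3-C7 distance of 2.41 Å at the transition state of the formyl member and a C3-C7 distance of 2.44 Å at the transition state of the nitro member.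

How far have the two new bonds come at that point? For this question, by bond order is meant the Wiberg bond order in the IAO basis, at B3LYP-D3(BJ)/def2-SVP. Across the series, the transition state is early in all four members. C3-C7 has made 20% of its change in bond order at the transition state of the methyl member, and N1-C8 has made 14% of its change in bond order. In the calculation, C3-C7 has made 14% of its change in bond order at the transition state of the nitro member, and N1-C8 has made 6% of its change in bond order. Turning to the oxygen-bearing group on C8, C3-C7 has made 20% of its change in bond order at the transition state of the methoxy member, and N1-C8 has made 12% of its change in bond order. For the aldehyde partner, C3-C7 has made 17% of its change in bond order at the transition state of the formyl member, and N1-C8 has made 9% of its change in bond order.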